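`N#CC[N:2]=[N+:3]=[N-:8].C[C:9](C)=[CH2:4]`

The question is what happens to the barrier and the transition state of an azide-alkene ring closure when one methyl group on C9 of the alkene is exchanged for a formyl group.

Both reactions use the same azide, `N#CC[N:2]=[N+:3]=[N-:8]`, with the chain N2, N3, N8. Both alkenes have a methylene end, C4, joined by a double bond to C9, and C9 carries one methyl group in each. Two bonds form in both reactions, N2-C9 and N8-C4, and C9-C4 and N2-N3 each drop to a single bond. The product in each case holds a five-membered ring of N2, N3, N8, C4 and C9.

What differs is the second group on C9: methyl in `[CH2:4]=[C:9](C)C`, formyl in `[CH2:4]=[C:9](C)C=O`. The group sits directly on an atom that takes up a new bond. C4, the other carbon that takes up a new bond, stands next to C9. How high is the barrier in each member? Does the bond at C9 answer to the change in the same way as the bond at C4? Where does each reaction end?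

For the energies, energies are given in electronic energy at ωB97M-V/def2-TZVP//B3LYP-D3(BJ)/def2-SVP in the gas phase, unless something else is named, and a barrier is counted from the separated molecules. In the calculation, going from the methyl member to the formyl member lowers the barrier in electronic energy above the separated molecules at ωB97M-V/def2-TZVP//B3LYP-D3(BJ)/def2-SVP in the gas phase by 1.8 kcal/mol, from 18.9 kcal/mol to 17.1 kcal/mol. A second computed pair of barriers stands beside this one: the barrier in electronic energy above the separated molecules at B3LYP-D3(BJ)/def2-SVP in the gas phase for the formyl member, 10.3 kcal/mol, is lower than that for the methyl member, 12.2 kcal/mol.

Now the transition states, where the reacting atoms form a ring of five atoms in both members. The bond at the carbon that carries the change is N2-C9. How long is it in each member? Set side by side, N2-C9 at the transition state of the formyl member, 2.21 Å, is shorter than that bond at the transition state of the methyl member, 2.25 Å. The other new bond stands at the methylene end. How long is N8-C4? Here, N8-C4 at the transition state of the methyl member, 2.11 Å, is longer than that bond at the transition state of the formyl member, 2.04 Å. How do the two new bonds compare inside one structure? N2-C9 at the transition state of the methyl member, 2.25 Å, is longer than N8-C4, 2.11 Å, and N2-C9 at the transition state of the formyl member, 2.21 Å, is longer than N8-C4, 2.04 Å.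

For the bonds, by bond order is meant the Wiberg bond order in the IAO basis, at B3LYP-D3(BJ)/def2-SVP. How far has each new bond come in its change of bond order? The two members are about the same in the share of its change in bond order that N2-C9 has made and the share of its change in bond order that N8-C4 has made, all at the transition state. As for the place on the path, the transition state is early in both members.

The step closes the rings `CC1(C)CN=NN1CC#N` and `C[C@@]1(C=O)CN=NN1CC#N`. By the calculation, the reaction energy in electronic energy between the separate, relaxed molecules of the two sides at ωB97M-V/def2-TZVP//B3LYP-D3(BJ)/def2-SVP in the gas phase for the formyl member, -28.5 kcal/mol, is higher than that for the methyl member, -32.7 kcal/mol.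

Does the barrier go along with a bond length at the transition state here?

In this pair the lower barrier in electronic energy above the separated molecules at ωB97M-V/def2-TZVP//B3LYP-D3(BJ)/def2-SVP in the gas phase goes with the shorter N8-C4 distance at the transition state.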